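The reactant `O=C[c:9]1[n:1][cH:8][cH:4][o:2]1` is a five-membered ring made of O2, C9, N1, C8 and C4. C9 sits between the ring oxygen O2 and the ring nitrogen N1, and it carries a formyl group outside the ring. C8 and C4 each carry one hydrogen.

Which bonds must change to reach `O=C[C:9]#[N+:1][CH:8]=[CH:4][O-:2]`? As drawn, C9-O2 breaks, and no new bond forms anywhere. In the drawn product C9 is triply bonded to N1, the nitrogen bears a positive formal charge, and O2 bears a negative formal charge at the end of an open chain. The formyl group stays on C9 throughout.

What would one expect from these structures alone? The forecaster reasoned that opening the ring would forfeit the stabilization of the cyclic conjugated system. It reasoned that the product would have separated charges with no ring to compensate. The forecaster thought that the formyl group would soften this cost and that it would not remove it. With no surroundings to steady the charges, the step was expected to be strongly uphill, so the transition state should look like the product and be late. The forecaster also expected the bond breaking and the reorganization of the electrons to go together along one continuous stretch, so that the path would run in one stage. The barrier was expected to be set by the lost ring stabilization plus the charge separation.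

Two conventions are needed to follow the path. On energies, what follows is electronic energy at B3LYP-D3(BJ)/def2-SVP in the gas phase wherever nothing else is named, with each barrier counted from the minimum at the reactant end of the path. On the bonds, the charges are IAO charges and the bond orders are of Wiberg's kind, in the IAO basis.

Where do the atoms stand near the reactant end? The thing to look at is the distance between the formyl-bearing carbon and the ring oxygen: at 3% of the stretch of the path in which the bonds change the electronic energy at B3LYP-D3(BJ)/def2-SVP in the gas phase is 6.7 kcal/mol above the minimum at the reactant end of the path, with C9-O2 at 1.47 Å (bond order 1.01).

What does the same contact look like near the product end? The calculation gives that at 98% of that stretch the energy is 43.6 kcal/mol, with C9-O2 at 2.73 Å (bond order 0.11).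

Where between these points does the top lie? By the calculation, the transition state lies at 82% of the stretch of the path in which the bonds change. On its position: the blind forecast that the transition state would be late holds: judged by how far the bond changes have come, the transition state is late.

Does the path show any subdivision? On its shape: the forecast that the path would run in one stage holds: the path runs in one stage.

How high is the top? The calculation gives a 44.0 kcal/mol barrier in electronic energy above the minimum at the reactant end of the path at B3LYP-D3(BJ)/def2-SVP in the gas phase. On the same geometries the second method gives a 53.6 kcal/mol barrier in electronic energy above the minimum at the reactant end of the path at ωB97M-V/def2-TZVP//B3LYP-D3(BJ)/def2-SVP in the gas phase. On the height: the blind forecast of 52.0 kcal/mol for the barrier in electronic energy above the minimum at the reactant end of the path at B3LYP-D3(BJ)/def2-SVP in the gas phase came out 8.0 kcal/mol too high.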